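Take the left-hand partner, `C[C:1]#[N+:2][CH2-:8]`. You see a chain of three reacting atoms. C1 carries a methyl group and is joined by a triple bond to N2, which bears a formal positive charge. N2 in turn holds C8, a methylene end with a formal negative charge.

Now the other partner, `O=[N+]([O-])[C:3]1=[CH:4]CCCC1`. Here C3 carries a nitro group and is joined by a double bond to C4, and C4 holds one hydrogen and a methylene group of the ring. The ring in this partner has six members.

Written out in full, the step reads `C[C:1]#[N+:2][CH2-:8].O=[N+]([O-])[C:3]1=[CH:4]CCCC1>>C[C:1]1=[N:2][CH2:8][C@H:4]2CCCC[C@@:3]12[N+](=O)[O-]`.

The step drawn here, read from left to right, is a 1,3-dipolar cycloaddition of a nitrile ylide to an alkene.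

Read the right-hand side against the left. C1-C3 forms, joining the carbon with the methyl group to the carbon with the nitro group. C8-C4 forms, joining the methylene end to the ring carbon with the hydrogen. C3-C4 drops to a single bond, and C1-N2 drops from a triple to a double bond. The nitro group stays on C3, the methyl group stays on C1, and C8 ends up as a plain methylene group between N2 and C4. Count around the new ring in the product and you get five members, one of them nitrogen, sharing an edge with the old six-membered ring. That gives you two new bonds to follow.

Now to the path. The setting, unless another is named: electronic energy, B3LYP-D3(BJ)/def2-SVP, the gas phase, with a barrier measured from the complex of the two partners. By bond order is meant the Wiberg bond order in the IAO basis.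

Look now at C1-C3 and C8-C4. In the calculation, 1% of the way along the stretch of the path in which the bonds change, the electronic energy at B3LYP-D3(BJ)/def2-SVP in the gas phase lies 8.1 kcal/mol above the complex of the two partners; C1-C3 measures 2.76 Å (bond order 0.04), C8-C4 measures 2.97 Å (0.07).

Where does the transition state lie? The transition state is reached at 34% of the stretch of the path in which the bonds change. What do C1-C3 and C8-C4 measure at that point? 34% of the way along the stretch of the path in which the bonds change, the electronic energy at B3LYP-D3(BJ)/def2-SVP in the gas phase lies 10.2 kcal/mol above the complex of the two partners; C1-C3 measures 2.54 Å (bond order 0.12), C8-C4 measures 2.48 Å (0.24).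

How high is the barrier, then? For the climb you get a barrier of 10.2 kcal/mol at B3LYP-D3(BJ)/def2-SVP in the gas phase, in electronic energy, above the complex of the two partners. Beside it stands a barrier of 12.2 kcal/mol at ωB97M-V/def2-TZVP//B3LYP-D3(BJ)/def2-SVP in the gas phase, in electronic energy, above the complex of the two partners.

Is this transition state early or late? Early or late is judged here by the bond orders: on average the two forming bonds have come 18% of their way at the transition state (early under 40%, late over 60%), which makes it early; the place on the way, in per cent of the stretch, is a second measure. The path runs in one stage.

Now turn back to C1-C3 and C8-C4, on the other side of the saddle point. 97% of the way along the stretch of the path in which the bonds change, the electronic energy at B3LYP-D3(BJ)/def2-SVP in the gas phase lies 42.9 kcal/mol below the complex of the two partners; C1-C3 measures 1.74 Å (bond order 0.83), C8-C4 measures 1.58 Å (0.96). Mind you, at 97% of that stretch the path is not yet at its end: the energy there lies 15.9 kcal/mol above the minimum at the product end of the path. The calculation finds a reaction energy of -58.8 kcal/mol at B3LYP-D3(BJ)/def2-SVP in the gas phase, in electronic energy, between the minima at the two ends of the path. This step's reaction energy is better taken from ωB97M-V/def2-TZVP, which on the same geometries gives -67.7 kcal/mol.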